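Let us begin with what the forecaster could see: the two structures, the bonds that change, and the level and medium of the calculation. It could see no number from that calculation. We put the same starting point on the board, and we write the step out in full: `[CH2:5]=[N+:8]=[N-:4].C[C:6]#[C:2]c1cccc(C(F)(F)F)c1>>C[C:6]1=[C:2](c2cccc(C(F)(F)F)c2)[CH2:5][N:8]=[N:4]1`.

As drawn, from left to right, this step is a 1,3-dipolar cycloaddition of a diazo compound to an alkyne.

Partner A is `[CH2:5]=[N+:8]=[N-:4]`, which bears N4, C5 and N8, and partner B is `C[C:6]#[C:2]c1cccc(C(F)(F)F)c1`, which bears C2 and C6.

Let us read the labels off the drawing, slowly. C5 is the methylene end of partner A, N4 is its terminal nitrogen, and N8 is the nitrogen between them. On partner B, C2 carries the aryl ring with its trifluoromethyl group, and C6 carries the methyl group. Two bonds form, C5-C2 and N4-C6. Counting round the drawn product, we pass C5, N8, N4, C6 and C2, which makes a five-membered ring. In that ring C6 and C2 are joined by a double bond, and N8 and N4 are joined by a double bond as well, while C5-N8 has dropped from a double to a single bond.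

Now we follow the reasoning of the forecaster. The forecaster pictured partner A as a nucleophilic dipole with its largest coefficient on carbon. It reasoned that the aryl ring should pull density away from C2 and that the methyl group on C6 should push density the other way, a picture of the polarity that is probably mistaken, since such a ring usually makes the far carbon, C6, the electrophilic end. The forecaster concluded from its picture that C5-C2 should be shorter than N4-C6 at the transition state. The forecaster thought that bending an internal alkyne should cost energy. It expected the aryl ring to repay only part of that cost by narrowing the frontier gap. From that balance the forecaster inferred a figure for the barrier. The forecaster reasoned that the ring closure should be strongly exothermic and that the transition state should therefore be early.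

With that on the left of the board, we open the calculation on the right. Along the path the bonds change in one stage.

We take the forming bonds one at a time, beginning with the carbon-carbon contact. The calculation has C5-C2 measuring 1.50 Å at the product end of the path and C5-C2 measuring 2.26 Å at the transition state. The forecast of 2.22 Å for C5-C2 was 0.04 Å too short, which counts as a hit.

Then comes the carbon-nitrogen contact. Here the optimised structures give N4-C6 measuring 1.43 Å at the product end of the path and N4-C6 measuring 2.30 Å at the transition state. The forecast of 2.38 Å for N4-C6 was 0.08 Å too long, which counts as a hit.

Now we ask about energies, and we fix our convention on the board. Unless something else is named, an energy here is an electronic energy at ωB97M-V/def2-TZVP on geometries from B3LYP-D3(BJ)/def2-SVP in the gas phase and a barrier is counted from the complex of the two partners.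

Across the step as a whole, the calculation arrives at a reaction energy that comes to -51.9 kcal/mol between the minima at the two ends of the path, in electronic energy at ωB97M-V/def2-TZVP//B3LYP-D3(BJ)/def2-SVP in the gas phase. How high is the climb? The step has a barrier that comes to 22.0 kcal/mol above the complex of the two partners, in electronic energy at ωB97M-V/def2-TZVP//B3LYP-D3(BJ)/def2-SVP in the gas phase. The blind forecast of 13.5 kcal/mol for the barrier in electronic energy above the complex of the two partners at ωB97M-V/def2-TZVP//B3LYP-D3(BJ)/def2-SVP in the gas phase was 8.5 kcal/mol too low.

One question remains on the board, the look of the transition state, and for that we need one more convention. By bond order is meant the Wiberg bond order in the IAO basis, by charge the IAO charge, at B3LYP-D3(BJ)/def2-SVP.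

The bond order of C5-C2 at the transition state, 0.30, and that of N4-C6, 0.26, are about the same. The bonds that the partners bring with them stand in the same structure with a C5-N8 bond order of 1.33 at the transition state, a C2-C6 bond order of 2.44 and an N8-N4 bond order of 2.29. Let us also write down the charge on each partner: partner A has given up 0.10 e of charge at the transition state, and partner B has taken up 0.10 e of charge at the transition state.

How far have the new bonds come? C5-C2 has covered 29% of the way to its product bond order at the transition state, and N4-C6 has covered 23% of the way to its product bond order. On average the two forming bonds stand at 26% of their change in bond order. The calculation also assigns a synchronicity of 0.89 at the transition state. The blind forecast that the transition state would be early holds: the transition state is early.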